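The ring in which the bonds change has six atoms, and the drawn reaction holds them all: `CO[c:2]1o[cH:8][cH:4][cH:3]1.Fc1ccc(C[CH:6]=[O:9])cc1>>CO[C@:2]12O[C@H:8]([CH:4]=[CH:3]1)[C@@H:6](Cc1ccc(F)cc1)[O:9]2`. As drawn, from left to right, this step is a hetero-Diels-Alder reaction of a diene with a heterodienophile.

Read along the labels, the ring runs C2, C3, C4, C8, C6, O9 and back to C2. C2 carries the methoxy group, and C6 carries the fluorophenylmethyl group. Two bonds form: C8-C6 and C2-O9. C3-C2 drops to a single bond, and so does C8-C4. C4-C3 rises to a double bond. C6-O9 drops to a single bond. The transition state is exo.

What number is the barrier of this one saddle point? From which starting point is it counted, what becomes of it at other levels, and what does a surrounding medium do to it?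

A number needs its terms before it can be read. Unless something else is named, barriers are counted from the separated molecules and given in electronic energy, in the gas phase, at ωB97M-V/def2-TZVP//B3LYP-D3(BJ)/def2-SVP. On those terms the calculation arrives at a barrier that comes to 14.1 kcal/mol above the separated molecules, in electronic energy at ωB97M-V/def2-TZVP//B3LYP-D3(BJ)/def2-SVP in the gas phase.

That starting point is one of two. The molecules also meet in a complex, the minimum at the reactant end of the path, and this minimum is a starting point of its own. Counted from there, the step has a barrier that comes to 19.6 kcal/mol above the complex of the two partners, in electronic energy at ωB97M-V/def2-TZVP//B3LYP-D3(BJ)/def2-SVP in the gas phase.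

How far apart do the two starting points lie? Counted from the complex of the two partners the barrier in electronic energy at B3LYP-D3(BJ)/def2-SVP in the gas phase is 8.8 kcal/mol higher than counted from the separated molecules. The depth of the complex is no sharp number here: in a double-zeta basis close partners borrow each other's basis functions, and that lowers both the complex and the transition state by a few kcal/mol against the separated molecules.

What becomes of the barrier when the same structures go to other levels? One set of structures, the saddle point and the minima on both sides as optimised at B3LYP-D3(BJ)/def2-SVP, gives a barrier in electronic energy above the separated molecules in the gas phase of 10.9 kcal/mol at B3LYP-D3(BJ)/def2-SVP, 15.8 kcal/mol at B3LYP-D3(BJ)/def2-TZVP, 11.8 kcal/mol at M06-2X/6-31G(d) and 14.1 kcal/mol at ωB97M-V/def2-TZVP.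

How does each of these stand against the energy from the optimisation itself? Set against B3LYP-D3(BJ)/def2-SVP, B3LYP-D3(BJ)/def2-TZVP//B3LYP-D3(BJ)/def2-SVP raises the barrier, counted from the separated molecules, by 4.9 kcal/mol; both barriers are in electronic energy in the gas phase. Next, set against B3LYP-D3(BJ)/def2-SVP, M06-2X/6-31G(d)//B3LYP-D3(BJ)/def2-SVP moves the barrier, counted from the separated molecules, by 0.9 kcal/mol: the two values count as about the same; both barriers are in electronic energy in the gas phase.

What does a continuum around the molecules do to the count? Going from the gas phase to a conductor-like polarizable continuum model of acetonitrile at B3LYP-D3(BJ)/def2-SVP, in electronic energy, raises the barrier, counted from the separated molecules, by 1.2 kcal/mol. Beside it, going from the gas phase to the SMD (solvation model based on density) continuum model of acetonitrile at B3LYP-D3(BJ)/def2-SVP, in electronic energy, raises the barrier, counted from the separated molecules, by 1.7 kcal/mol. Turning to the other solvent, going from the gas phase to a conductor-like polarizable continuum model of toluene at B3LYP-D3(BJ)/def2-SVP, in electronic energy, moves the barrier, counted from the separated molecules, by 0.7 kcal/mol: the two values count as about the same. With its second model, going from the gas phase to the SMD (solvation model based on density) continuum model of toluene at B3LYP-D3(BJ)/def2-SVP, in electronic energy, raises the barrier, counted from the separated molecules, by 1.5 kcal/mol.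

Where does the step lead?

The step has a reaction energy of 5.8 kcal/mol between the minima at the two ends of the path, in electronic energy at B3LYP-D3(BJ)/def2-SVP in the gas phase.

It has a reaction energy of -1.1 kcal/mol between the minima at the two ends of the path, in electronic energy at ωB97M-V/def2-TZVP//B3LYP-D3(BJ)/def2-SVP in the gas phase.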